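The question: how high is the barrier of the step drawn below, given that one saddle point can be quoted as several different numbers?

In the reactant, `O=[N+]([O-])c1cccc(/[N:7]=[CH:8]/[O:6][c:5]2ccccc2)c1`, N7 carries a ring with a nitro group meta to it and is double-bonded to C8. C8 bears one hydrogen and O6, and O6 is joined to C5 of a plain phenyl ring. In the product, `O=[N+]([O-])c1cccc([N:7]([CH:8]=[O:6])[c:5]2ccccc2)c1`, N7 carries both rings and C8 is double-bonded to O6. Reading across, C5-N7 forms and C5-O6 breaks, while O6-C8 rises to a double bond and C8-N7 drops to a single bond.

The step drawn here, read from left to right, is a Chapman rearrangement.

The forecaster pictured the lone pair on N7 attacking C5 within the molecule. It reasoned that the plain phenyl ring offered no group to stabilise negative charge building at C5, so that attack should be difficult. The meta nitro group was thought to weaken the nucleophilicity of N7 somewhat. The forecaster expected the stabilisation from the forming carbonyl to arrive late along the path. The forecaster also expected the step to be clearly downhill, because a strong carbon-oxygen double bond should replace a weaker carbon-nitrogen double bond and a carbon-oxygen single bond.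

A number for the climb needs its terms: what follows is electronic energy at ωB97M-V/def2-TZVP on geometries from B3LYP-D3(BJ)/def2-SVP in the gas phase wherever nothing else is named, with each barrier counted from the reactant at its lowest located minimum. On those terms the saddle point stands at a barrier of 46.9 kcal/mol in electronic energy above the reactant at its lowest located minimum at ωB97M-V/def2-TZVP//B3LYP-D3(BJ)/def2-SVP in the gas phase. The blind forecast of 39.0 kcal/mol for the barrier in electronic energy above the reactant at its lowest located minimum at ωB97M-V/def2-TZVP//B3LYP-D3(BJ)/def2-SVP in the gas phase was 7.9 kcal/mol too low.

Several other kinds of energy can be quoted for this same saddle point, and they come in turn. Zero-point energy is the vibrational energy that a molecule keeps even at absolute zero. With that term included, the climb comes to a barrier of 45.2 kcal/mol in electronic energy with zero-point energy above the reactant at its lowest located minimum at ωB97M-V/def2-TZVP//B3LYP-D3(BJ)/def2-SVP in the gas phase. Next in line stands a barrier of 45.1 kcal/mol in enthalpy above the reactant at its lowest located minimum at ωB97M-V/def2-TZVP//B3LYP-D3(BJ)/def2-SVP in the gas phase. The harmonic treatment then gives a barrier of 45.7 kcal/mol in free energy (harmonic, 1 atm) above the reactant at its lowest located minimum at ωB97M-V/def2-TZVP//B3LYP-D3(BJ)/def2-SVP in the gas phase. Treating the low modes after Grimme brings a barrier of 45.5 kcal/mol in free energy (low modes after Grimme, 1 atm) above the reactant at its lowest located minimum at ωB97M-V/def2-TZVP//B3LYP-D3(BJ)/def2-SVP in the gas phase. Passing to the other standard state, the calculation has a barrier of 45.7 kcal/mol in free energy (harmonic, 1 M) above the reactant at its lowest located minimum at ωB97M-V/def2-TZVP//B3LYP-D3(BJ)/def2-SVP in the gas phase. The low-mode version of that standard state comes to a barrier of 45.5 kcal/mol in free energy (low modes after Grimme, 1 M) above the reactant at its lowest located minimum at ωB97M-V/def2-TZVP//B3LYP-D3(BJ)/def2-SVP in the gas phase.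

Now to where the step leads. The path closes with a reaction energy of -15.2 kcal/mol in electronic energy between the minima at the two ends of the path at ωB97M-V/def2-TZVP//B3LYP-D3(BJ)/def2-SVP in the gas phase. The geometry level itself has a reaction energy of -16.4 kcal/mol in electronic energy between the minima at the two ends of the path at B3LYP-D3(BJ)/def2-SVP in the gas phase. The calculation adds a reaction energy of -16.2 kcal/mol in electronic energy between the separate, relaxed molecules of the two sides at ωB97M-V/def2-TZVP//B3LYP-D3(BJ)/def2-SVP in the gas phase. The blind forecast of -17.0 kcal/mol for the reaction energy in electronic energy between the separate, relaxed molecules of the two sides at ωB97M-V/def2-TZVP//B3LYP-D3(BJ)/def2-SVP in the gas phase was 0.8 kcal/mol too low, which counts as a hit.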